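`C/[N:6]=[N+:8](\C)[N-:5]C.FC(F)(F)[C:2]#[CH:7]>>C[N:6]1[N:8](C)[N:5](C)[C:2](C(F)(F)F)=[CH:7]1`

`C/[N:6]=[N+:8](\C)[N-:5]C.c1coc([C:2]#[CH:7])c1>>C[N:6]1[N:8](C)[N:5](C)[C:2](c2ccco2)=[CH:7]1`

As drawn, from left to right, either reaction is a 1,3-dipolar cycloaddition of an azimine to an alkyne.

One change separates the two structures: the group on C2. In the trifluoromethyl member, C2 carries a carbon with three fluorines; in the 2-furyl member, it carries a five-membered ring of four carbons and one oxygen, joined through the carbon next to that oxygen. Everything else is shared. The azimine is a chain of three nitrogens, N6, N8 and N5, each with one methyl group. N6 is double-bonded to N8, N8 has the formal plus charge, and N5, singly bonded to N8, has the formal minus charge. The alkyne has its triple bond between C2 and C7, and C7 carries a hydrogen. Two bonds form: N6-C7 and N5-C2. No bond breaks as drawn. N6-N8 drops to a single bond, and C7-C2 drops to a double bond. The varied group is attached directly to a reacting atom, one that takes on a new bond. Each product is a neutral five-membered ring of N6, N8, N5, C2 and C7, with a methyl group on every nitrogen and the member's own group still on C2.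

No lower barrier is named where the two lie within 1.0 kcal/mol; for either member a barrier is the height above the separated molecules; the barriers are told at B3LYP-D3(BJ)/def2-SVP, in the gas phase, all of them; the geometries come from B3LYP-D3(BJ)/def2-SVP for both kinds of energy, the harmonic frequencies from the same level; the free energies are for 298.15 K, each molecule taken as an ideal gas at 1 atm; at the saddle point the two molecules move as one: of two molecules' translation and rotation only one molecule's is left, and the free energy counts that loss where the electronic energy does not.

The barriers in electronic energy are 14.3 kcal/mol for the trifluoromethyl member and 19.2 kcal/mol for the 2-furyl member: the trifluoromethyl member has the lower one, by 4.9 kcal/mol.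

In free energy, the trifluoromethyl member has a barrier of 27.0 kcal/mol and the 2-furyl member one of 31.9 kcal/mol; the trifluoromethyl member's is the lower by 4.9 kcal/mol.

Going from electronic energy to free energy, the barrier of the trifluoromethyl member moves by +12.7 kcal/mol, that of the 2-furyl member by +12.7 kcal/mol: taken as the 2-furyl member's barrier less the trifluoromethyl member's, the gap is +4.9 kcal/mol before the change and after, no move to the tenth.

For the 532 pairs counted in this class, which 359 reactions make up, a barrier's move has a median size of 13.1 kcal/mol, a gap's move one of 0.5 kcal/mol, and eight of ten gaps move by no more than 1.0 kcal/mol; where the gap is called in electronic energy, in 355 pairs, the order holds in free energy in 315, turns in 1 and is too close to call in 39; this pair is one of those counted.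

Turning to a further pair of the class, take the gap in electronic energy as the estimate of the gap in free energy, usually to within 1.0 kcal/mol; the barriers themselves move at least twice as far: 13.1 kcal/mol in the median against 0.5 kcal/mol; the 1.0 kcal/mol comes from the spread of the gaps' moves and holds nothing of the error of the harmonic treatment.

Here the gap moves by 0.0 kcal/mol and so lies within the 1.0 kcal/mol that eight of ten keep; the trifluoromethyl member has the lower barrier in electronic energy and in free energy alike: the order holds.

How often such an estimate holds was counted on some computed cases of the class; for further cases it may hold less often.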